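`C=C[C:4]#[N+:7][O-:6].O=C1C=CC(=O)[CH:3]=[C:8]1Br`

A ring of five atoms, C4, N7, O6, C8 and C3, is where the bonds change in this reaction: `C=C[C:4]#[N+:7][O-:6].O=C1C=CC(=O)[CH:3]=[C:8]1Br>>C=C[C:4]1=[N:7][O:6][C@@:8]2(Br)C(=O)C=CC(=O)[C@@H:3]12`. One molecule is a nitrile oxide. In it, C4 is triply bonded to N7, N7 carries a positive formal charge and is bonded to O6, and O6 carries a negative formal charge. A vinyl group sits on C4. The other molecule is a bromobenzoquinone, a six-membered ring of carbon atoms with carbonyl groups at two opposite ring positions. The reacting double bond of this ring is C3-C8. C3 bears a hydrogen atom and C8 a bromine atom, and each of the two stands next to a carbonyl carbon. In the reaction, C4-C3 forms at the carbon end of the nitrile oxide and O6-C8 forms at its oxygen end, while C3-C8 drops to a single bond and C4-N7 drops to a double bond. What is new in the product is a five-membered ring containing a carbon-nitrogen double bond and a nitrogen-oxygen single bond, in which C8 now bears bromine and oxygen on a saturated carbon and C3 is a saturated carbon that bears hydrogen.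

35 reactions that we have computed ourselves make up a card (a summary in numbers, counted over reactions of one class) of this reaction's class: each is, as drawn, a 1,3-dipolar cycloaddition of a nitrile oxide to an alkene; these reactions all pair a nitrile oxide with a 2-substituted 1,4-benzoquinone; they have 14 to 18 non-hydrogen atoms in all. Electronic energies throughout, at ωB97M-V/def2-TZVP//B3LYP-D3(BJ)/def2-SVP in the gas phase; barriers are measured from the separated molecules. Half of the card's barriers lie under 8.8 kcal/mol, half over it; the middle eight tenths reach from 6.0 kcal/mol to 11.1 kcal/mol. The card's test on itself: each member is left out in turn and given the median of the others; the mean absolute error is 1.9 kcal/mol, and 57% of the estimates lie within two kcal/mol. The estimate for this reaction is 8.7 kcal/mol: the median of the members beside it. This reaction's calculated barrier is 9.6 kcal/mol. Of the card's barriers eight in ten fill a range, and this one lies inside it. The estimate is 0.9 kcal/mol too low; this miss is smaller than the card's mean error, 1.9 kcal/mol. At the saddle point, for C4-C3 the card's middle eight tenths run from 2.09 Å to 2.20 Å, the card's estimate is 2.14 Å, the calculated length 2.09 Å; for O6-C8 the card's middle eight tenths run from 2.16 Å to 2.37 Å, the card's estimate is 2.26 Å, the calculated length 2.33 Å.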